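Notes to self on the cycloaddition of `C=C/C=C/Cl` with `C=CC(=O)C=C`. Start with what the drawings show. In the diene `Cl/[CH:3]=[CH:9]/[CH:6]=[CH2:5]` the chlorine sits on C3, one end of the four-carbon chain; the other end, C5, is a plain methylene. C9 and C6 are the inner carbons and carry only hydrogen. In the partner `C=CC(=O)[CH:4]=[CH2:2]` the reacting alkene is C4 and C2. C4 is bonded to the carbonyl carbon, C2 is the free methylene end, and a second vinyl group hangs on the other side of the carbonyl and stays untouched.

Reading across to the product `C=CC(=O)[C@@H:4]1[C@@H:3](Cl)[CH:9]=[CH:6][CH2:5][CH2:2]1`: C5-C2 forms and C3-C4 forms, so the chlorine-bearing carbon ends up next to the carbon that carries the acyl group. C6-C9 rises to a double bond. C5-C6 drops to a single bond, C9-C3 drops to a single bond, and C2-C4 drops to a single bond. The product as drawn holds a six-membered carbon ring with one double bond.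

At the saddle point the reacting atoms form a ring of six atoms; the shape is exo, with the diene s-cis. The saddle point and the minima on both sides were optimised at B3LYP-D3(BJ)/def2-SVP in the gas phase; every other level is a single point on those geometries.

Questions to keep open. How high is the barrier at the geometry's own level? What does each of the other levels make of the same saddle point? What do they make of the reaction energy?

Convention for the energies: what follows is electronic energy at B3LYP-D3(BJ)/def2-SVP in the gas phase wherever nothing else is named, with each barrier counted from the separated molecules.

For the climb to this saddle point, the barrier in electronic energy above the separated molecules in the gas phase, always with the saddle point and the minima on both sides as optimised at B3LYP-D3(BJ)/def2-SVP, comes to 7.1 kcal/mol at B3LYP-D3(BJ)/def2-SVP, 17.4 kcal/mol at B3LYP/6-31G(d), 11.5 kcal/mol at M06-2X/6-311+G(d,p) and 12.0 kcal/mol at ωB97X-D/def2-SVP.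

Now the reaction energies, same order of levels. The geometry's own level yields a reaction energy in electronic energy between the separate, relaxed molecules of the two sides at B3LYP-D3(BJ)/def2-SVP in the gas phase that comes to -46.2 kcal/mol. Next stands a reaction energy in electronic energy between the separate, relaxed molecules of the two sides at B3LYP/6-31G(d)//B3LYP-D3(BJ)/def2-SVP in the gas phase that comes to -36.8 kcal/mol. Then comes a reaction energy in electronic energy between the separate, relaxed molecules of the two sides at M06-2X/6-311+G(d,p)//B3LYP-D3(BJ)/def2-SVP in the gas phase that comes to -48.1 kcal/mol. The fourth entry is a reaction energy in electronic energy between the separate, relaxed molecules of the two sides at ωB97X-D/def2-SVP//B3LYP-D3(BJ)/def2-SVP in the gas phase that comes to -53.0 kcal/mol.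

Finally the shifts of the barrier against the geometry's own level. In electronic energy in the gas phase, the change from B3LYP-D3(BJ)/def2-SVP to B3LYP/6-31G(d)//B3LYP-D3(BJ)/def2-SVP raises the barrier, counted from the separated molecules, by 10.3 kcal/mol. In electronic energy in the gas phase, the change from B3LYP-D3(BJ)/def2-SVP to M06-2X/6-311+G(d,p)//B3LYP-D3(BJ)/def2-SVP raises the barrier, counted from the separated molecules, by 4.4 kcal/mol. In electronic energy in the gas phase, the change from B3LYP-D3(BJ)/def2-SVP to ωB97X-D/def2-SVP//B3LYP-D3(BJ)/def2-SVP raises the barrier, counted from the separated molecules, by 4.9 kcal/mol.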